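Question: how high is the barrier of the step `CC[C:6](C)=[N+:5]=[N-:3].c1ccc(C[C:9]#[CH:8])nc1>>CC[C@@:6]1(C)[N:5]=[N:3][CH:8]=[C:9]1Cc1ccccn1` at each level of theory applied to one set of optimised structures, and how far do those barriers differ?

Two bonds have to be made: C6-C9 and N3-C8. No bond has to be broken outright. C6-N5 drops to a single bond, and C9-C8, drawn triple on the left, is drawn double on the right. The step drawn here, read from left to right, is a 1,3-dipolar cycloaddition of a diazo compound to an alkyne.

In `CC[C:6](C)=[N+:5]=[N-:3]` the diazo carbon C6 carries an ethyl and a methyl group, and N3 is the terminal nitrogen. In `[CH:8]#[C:9]Cc1ccccn1` C8 is the alkyne end that bears hydrogen, and C9 carries the methylene link to the pyridine ring. The new bonds join C6 to C9 and N3 to C8, so a ring of five atoms, C6, N5, N3, C8 and C9, closes in `CC[C@@]1(C)N=NC=C1Cc1ccccn1`.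

The saddle point and the minima on both sides were optimised at B3LYP-D3(BJ)/def2-SVP; each other level is a single point on those geometries. At the saddle point the reacting atoms form a ring of five atoms. How high is the barrier at the level of the geometry? What do the single points give for this saddle point? And what is the reaction energy at each level?

The level is B3LYP-D3(BJ)/def2-SVP in the gas phase, the energies are given in electronic energy and a barrier is counted from the separated molecules, unless something else is named. The calculation finds an 8.3 kcal/mol barrier in electronic energy above the separated molecules at B3LYP-D3(BJ)/def2-SVP in the gas phase. A first single point on the saddle point and its minima yields a 10.6 kcal/mol barrier in electronic energy above the separated molecules at PBE0-D3(BJ)/def2-TZVP//B3LYP-D3(BJ)/def2-SVP in the gas phase. The second single point yields a 10.7 kcal/mol barrier in electronic energy above the separated molecules at ωB97X-D/def2-SVP//B3LYP-D3(BJ)/def2-SVP in the gas phase.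

Now the step as a whole, from the two starting molecules to the ring. The optimised minima have a reaction energy that comes to -58.6 kcal/mol in electronic energy between the separate, relaxed molecules of the two sides at B3LYP-D3(BJ)/def2-SVP in the gas phase. The first single point on those minima brings a reaction energy that comes to -62.5 kcal/mol in electronic energy between the separate, relaxed molecules of the two sides at PBE0-D3(BJ)/def2-TZVP//B3LYP-D3(BJ)/def2-SVP in the gas phase. The second brings a reaction energy that comes to -65.1 kcal/mol in electronic energy between the separate, relaxed molecules of the two sides at ωB97X-D/def2-SVP//B3LYP-D3(BJ)/def2-SVP in the gas phase.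

How far does each single point stand from the barrier at the level of the geometry? Set against B3LYP-D3(BJ)/def2-SVP, PBE0-D3(BJ)/def2-TZVP//B3LYP-D3(BJ)/def2-SVP raises the barrier, counted from the separated molecules, by 2.3 kcal/mol; both barriers are in electronic energy in the gas phase. For the second single point, set against B3LYP-D3(BJ)/def2-SVP, ωB97X-D/def2-SVP//B3LYP-D3(BJ)/def2-SVP raises the barrier, counted from the separated molecules, by 2.4 kcal/mol; both barriers are in electronic energy in the gas phase.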